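`N#Cc1ccc([C@@H:3]2[CH:5]=[CH:8][CH2:9][C:1](=O)[O:2]2)cc1>>N#Cc1ccc(/[CH:3]=[CH:5]/[CH:8]=[CH2:9])cc1.O=[C:1]=[O:2]`

`O=C(C(F)(F)F)[C@H:3]1[CH:5]=[CH:8][CH2:9][C:1](=O)[O:2]1>>O=[C:1]=[O:2].O=C(C(F)(F)F)/[CH:3]=[CH:5]/[CH:8]=[CH2:9]`

The two reactions drawn here belong to one class: read from left to right, each is a retro-hetero-Diels-Alder loss of carbon dioxide from a 3,6-dihydro-2-pyranone to a diene.

The single change between the two structures is the group on C3: the 4-cyanophenyl member carries a benzene ring there, with a cyano group at the ring position opposite the point of attachment, and the trifluoroacetyl member carries a ketone carbonyl group whose carbon is bonded to C3 and to a trifluoromethyl group. Everything else in the two reactants is alike. Each reactant has a six-membered ring holding one oxygen atom and one ester carbonyl group. Around that ring, O2 is bonded to the carbonyl carbon C1, C1 to the methylene carbon C9, C9 to C8, C8 through a double bond to C5, C5 to C3, and C3 back to O2. In both reactions C9-C1 and C3-O2 break, which opens the ring at two places and splits each reactant into two molecules. C9-C8 rises to a double bond, C5-C3 rises to a double bond, O2-C1 rises to a double bond, and C8-C5 drops to a single bond. The changed group sits directly on a reacting atom: C3 is an end of the breaking bond C3-O2 and also of C5-C3. The products are carbon dioxide, made up of C1, O2 and the carbonyl oxygen, and an open-chain diene. In that diene the C5-C3 double bond is drawn trans, C9 is a methylene end, and C3 still bears the group it carried in the reactant.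

A barrier means, for both members, the height above the reactant at its lowest located minimum; one set of geometries, from B3LYP-D3(BJ)/def2-SVP, serves both levels; the kind of energy and the medium stay the same throughout: electronic energy, in the gas phase; two barriers that lie 1.0 kcal/mol or less apart count as too close to call.

The 4-cyanophenyl member comes to a barrier of 40.6 kcal/mol at M06-2X/def2-TZVP, the trifluoroacetyl member to one of 48.6 kcal/mol: the two lie 8.0 kcal/mol apart, and the 4-cyanophenyl member has the lower barrier.

The barriers at ωB97M-V/def2-TZVP are 39.5 kcal/mol for the 4-cyanophenyl member and 47.1 kcal/mol for the trifluoroacetyl member: the 4-cyanophenyl member has the lower one, by 7.6 kcal/mol.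

From M06-2X/def2-TZVP to ωB97M-V/def2-TZVP the 4-cyanophenyl member's barrier moves by -1.1 kcal/mol and the trifluoroacetyl member's by -1.5 kcal/mol; the trifluoroacetyl member's barrier less the 4-cyanophenyl member's makes a gap of +8.0 kcal/mol before the change and of +7.6 kcal/mol after, a move of 0.4 kcal/mol.

With 387 pairs of 306 reactions of this class counted, a gap moves by 0.2 kcal/mol in the median where a barrier moves by 1.5 kcal/mol (sizes alone), and by 0.4 kcal/mol or less in eight pairs of ten; among the 255 pairs with a called gap at M06-2X/def2-TZVP the order is the same at ωB97M-V/def2-TZVP for 243, the other way round for none and too close to call for 12; this pair is among those counted.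

With a further pair of the class in view, the gap at ωB97M-V/def2-TZVP is estimated as the gap at M06-2X/def2-TZVP, plus or minus 0.4 kcal/mol in eight cases of ten; a barrier by itself moves by 1.5 kcal/mol in the median, at least twice as far as a gap (0.2 kcal/mol); the 0.4 kcal/mol comes from the spread of the gaps' moves and holds nothing of the error of either level.

With 0.4 kcal/mol, the move of this pair's gap lies within the 0.4 kcal/mol that eight of ten keep; the 4-cyanophenyl member has the lower barrier at M06-2X/def2-TZVP and at ωB97M-V/def2-TZVP alike: the order holds.

How often such an estimate holds was counted on some computed cases of the class; for further cases it may hold less often.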